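What could the forecaster see, and what not? It saw the reaction as drawn, `[CH:4]#[N+:6][NH-:1].Fc1c(F)c(F)c([C:8]#[CH:9])c(F)c1F>>Fc1c(F)c(F)c(-[c:8]2[cH:4][n:6][nH:1][cH:9]2)c(F)c1F`, and it saw the bonds that change, the level and the medium; it saw no energy, no length and no charge from the calculation.

As drawn, from left to right, this step is a 1,3-dipolar cycloaddition of a nitrile imine to an alkyne.

Partner A is `[CH:4]#[N+:6][NH-:1]`, which bears N1, C4 and N6, and partner B is `[CH:9]#[C:8]c1c(F)c(F)c(F)c(F)c1F`, which bears C8 and C9. What can be read straight off the drawing? In partner A, C4 carries one hydrogen and is triply bonded to N6, N6 bears the formal positive charge, and N1 bears the formal negative charge and one hydrogen. In partner B, C8 holds the pentafluorophenyl ring and C9 is the terminal carbon of the triple bond. Two bonds form, C4-C8 and N1-C9, and the product holds a five-membered ring of C8, C4, N6, N1 and C9.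

What has to be settled next is the height of the barrier, the two contact lengths and the place of the transition state on the path. The forecaster reasoned that the unsubstituted dipole would be very reactive and that the pentafluorophenyl ring would make the alkyne electron-poor. It thought that the main orbital interaction would run from the highest filled orbital of the dipole to the lowest empty orbital of the alkyne. The largest coefficient of the dipole was thought to sit on C4. The forecaster argued that the fluorinated ring would polarise the alkyne and that C9 would carry more of the empty orbital than C8. The forecaster concluded that C4 meeting C8 would be a less than ideal electronic pairing. That mismatch should add to the barrier, while the reactivity of the dipole should hold it down. The forecaster reasoned that the large coefficient on C4 and the strength of the bond it would make should leave C4-C8 shorter than N1-C9 at the transition state. It expected the two contacts to differ noticeably. The forecaster reasoned that the closure of the ring would release a great deal of energy, and it concluded that the transition state would be early.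

What does the calculation say to all this? Any energy needs its terms stated. The level is ωB97M-V/def2-TZVP//B3LYP-D3(BJ)/def2-SVP in the gas phase, the energies are given in electronic energy and a barrier is counted from the complex of the two partners, unless something else is named. Start with the two ends of the path: the calculation has a -108.9 kcal/mol reaction energy in electronic energy between the minima at the two ends of the path at ωB97M-V/def2-TZVP//B3LYP-D3(BJ)/def2-SVP in the gas phase. How many stages lie between those ends? The path has a single stage.

What does it cost to bring the two partners to the geometry of the transition state, and what do they get back? Those parts are counted from the separated molecules. On that count the step has a barrier that comes to 5.2 kcal/mol in electronic energy above the separated molecules at B3LYP-D3(BJ)/def2-SVP in the gas phase. Each partner pays its own share of that climb. The electronic distortion energy of partner B at B3LYP-D3(BJ)/def2-SVP in the gas phase, 7.4 kcal/mol, is smaller than that of partner A, 10.0 kcal/mol. How do the parts stand against the barrier? The 10.0 kcal/mol of electronic energy to distort partner A, the 7.4 kcal/mol of electronic energy to distort partner B and the electronic interaction energy of -12.2 kcal/mol between them add up to the barrier of 5.2 kcal/mol in electronic energy above the separated molecules at B3LYP-D3(BJ)/def2-SVP in the gas phase.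

One barrier remains to be named. The calculation arrives at a barrier that comes to 12.3 kcal/mol in electronic energy above the complex of the two partners at ωB97M-V/def2-TZVP//B3LYP-D3(BJ)/def2-SVP in the gas phase. The blind forecast of 10.5 kcal/mol for the barrier in electronic energy above the complex of the two partners at ωB97M-V/def2-TZVP//B3LYP-D3(BJ)/def2-SVP in the gas phase came out 1.8 kcal/mol too low, which counts as a hit.

What separates the two carbon atoms at the saddle point? The optimised structure has C4-C8 measuring 2.41 Å at the transition state. The forecast of 2.22 Å for C4-C8 came out 0.19 Å too short. And the nitrogen end of the dipole? The computed geometry has N1-C9 measuring 2.30 Å. The forecast of 2.40 Å for N1-C9 came out 0.10 Å too long, which counts as a hit. The forecast that C4-C8 would be shorter than N1-C9 does not hold: C4-C8 is the longer of the two contacts. What do those contacts still have to cover? The product end gives C4-C8 measuring 1.43 Å at the product end of the path and N1-C9 measuring 1.35 Å.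

A distance says how near two atoms are, and the amount of bond between them needs a separate measure. The charges are IAO charges and the bond orders are of Wiberg's kind, in the IAO basis, at B3LYP-D3(BJ)/def2-SVP. The two new contacts carry C4-C8 with a bond order of 0.21 at the transition state and N1-C9 with a bond order of 0.24. The bond order of C4-C8 at the transition state, 0.21, and that of N1-C9, 0.24, are about the same. The bonds already present in the two partners stand at N6-N1 with a bond order of 1.48 at the transition state, C4-N6 with a bond order of 2.17 and C8-C9 with a bond order of 2.57.

How far has each forming bond moved from its start toward its end? C4-C8 has made 16% of its change in bond order, and N1-C9 has made 18% of its change in bond order. The two forming bonds have made 17% of their change in bond order on average. At the transition state, N1-C9 and C4-C8 are about equally far along. Where does that put the transition state on the path? The blind forecast that the transition state would be early holds: the transition state is early.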